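Start with the groups you can read off the drawing of the hydrogen member, `O=c1o[cH:8][cH:6][cH:1][c:9]1Cl.[CH:3]#[CH:2]>>O=C1O[C@@H:8]2[CH:6]=[CH:1][C@@:9]1(Cl)[CH:3]=[CH:2]2`. In the ring `O=c1o[cH:8][cH:6][cH:1][c:9]1Cl`, C9 carries the chlorine and stands next to the carbonyl carbon, while C8 carries the ring oxygen. The alkyne offers C3 and C2, each with a hydrogen. Two bonds form, C9-C3 and C8-C2. As you go from drawing to drawing, C3-C2 changes from a triple to a double bond, C1-C6 rises to a double bond, and C9-C1 and C6-C8 drop to single bonds.

What is changed in the other member? Its alkyne is `[CH:3]#[C:2]B(OC)OC`, with a dimethoxyboryl group on C2 where the hydrogen member has a hydrogen. The change sits directly on an atom that gains a bond; the ring stays as it was.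

What should that group do? The forecaster reasoned that the plain alkyne was a weak partner, with nothing to stabilize partial charges. It reasoned that the empty orbital on boron should conjugate with the alkyne and polarize it. Negative character at C2 should find direct stabilization on the way to the new bonds. The two methoxy groups should blunt this effect, and the pairing of C2 with C8 should lose part of the benefit. The forecaster concluded that the dimethoxyboryl member would have the lower barrier.

Now the barriers: unless something else is named, an energy here is an electronic energy at ωB97M-V/def2-TZVP on geometries from B3LYP-D3(BJ)/def2-SVP in the gas phase, and a barrier is counted from the separated molecules. The blind forecast that the dimethoxyboryl member would have the lower barrier holds: the barrier in electronic energy above the separated molecules at ωB97M-V/def2-TZVP//B3LYP-D3(BJ)/def2-SVP in the gas phase for the hydrogen member, 21.9 kcal/mol, is higher than that for the dimethoxyboryl member, 19.0 kcal/mol. How wide is the gap? The barrier in electronic energy above the separated molecules at ωB97M-V/def2-TZVP//B3LYP-D3(BJ)/def2-SVP in the gas phase of the dimethoxyboryl member lies 2.9 kcal/mol below that of the hydrogen member. For that same gap, the blind forecast of 3.0 kcal/mol for the gap by which the dimethoxyboryl member would lie below the other, both barriers taken in electronic energy above the separated molecules at ωB97M-V/def2-TZVP//B3LYP-D3(BJ)/def2-SVP in the gas phase, came out 0.1 kcal/mol too large, which counts as a hit.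

Now turn to the two transition states and read them yourself, member by member. Charges are IAO charges and bond orders are Wiberg bond orders in the IAO basis, at B3LYP-D3(BJ)/def2-SVP. Begin at C2, the atom that carries the change: the charge on C2 at the transition state of the hydrogen member, -0.20 e, is more negative than that at the transition state of the dimethoxyboryl member, -0.16 e. What about the two forming bonds and the other reacting carbons? The two members are about the same in the mean share of their change in bond order that the two forming bonds have made, the charge on C9, the charge on C8, the charge on C3 and the synchronicity, all at the transition state. Where on the path do you stand? The transition state is early in both members. And where does the step end? The reaction energy in electronic energy between the separate, relaxed molecules of the two sides at ωB97M-V/def2-TZVP//B3LYP-D3(BJ)/def2-SVP in the gas phase for the dimethoxyboryl member, -34.9 kcal/mol, is higher than that for the hydrogen member, -39.1 kcal/mol. Finally, a second pair of barriers: the barrier in electronic energy above the separated molecules at B3LYP-D3(BJ)/def2-SVP in the gas phase for the dimethoxyboryl member, 14.8 kcal/mol, is lower than that for the hydrogen member, 17.9 kcal/mol.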